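The ring of atoms in which the bonds change has five members at the saddle point of this step: `Clc1ccccc1[N:1]=[N+:9]=[N-:7].O=C1OC[CH:2]=[CH:3]1>>O=C1OC[C@H:2]2[N:1](c3ccccc3Cl)[N:9]=[N:7][C@@H:3]12`. Those five are N1, N9 and N7 of the azide chain and C2 and C3 of the alkene.

Start with the left side. A benzene ring carries chlorine on the carbon next to the one that holds the azide, and N1 is the nitrogen bound to that benzene ring. The other molecule is a five-membered cyclic ester whose ring holds the C2-C3 double bond. C3 is bonded to the carbonyl carbon, and C2 to the methylene carbon attached to the ring oxygen.

Now the right side. Two new bonds have appeared, N1-C2 and N7-C3. C2-C3 drops to a single bond, and N1-N9 drops to a single bond. N1 keeps its benzene ring, and N9 and N7 are drawn joined by a double bond. The product therefore has a new five-membered ring of three nitrogens and two carbons, fused to the cyclic ester through the carbons that used to be the alkene. As drawn, from left to right, this step is a 1,3-dipolar cycloaddition of an azide to an alkene.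

The saddle point and the minima on both sides were optimised at B3LYP-D3(BJ)/def2-SVP, in gas phase. Each other level named below is a single point on those structures. A chemist reading this result has three plain questions. How high is the barrier for this one saddle point? What does each of the other levels give for it? And by how much does each of those values differ from the one that came with the structures?

Unless something else is named, barriers are counted from the separated molecules and given in electronic energy, in the gas phase, at B3LYP-D3(BJ)/def2-SVP. For the saddle point itself, the calculation arrives at an 11.9 kcal/mol barrier at B3LYP-D3(BJ)/def2-SVP in the gas phase, in electronic energy, above the separated molecules. The first of the other levels yields a 14.5 kcal/mol barrier at M06-2X/6-31G(d)//B3LYP-D3(BJ)/def2-SVP in the gas phase, in electronic energy, above the separated molecules. Next comes an 11.6 kcal/mol barrier at PBE0-D3(BJ)/def2-SVP//B3LYP-D3(BJ)/def2-SVP in the gas phase, in electronic energy, above the separated molecules. The third single point returns a 16.3 kcal/mol barrier at ωB97X-D/6-311+G(d,p)//B3LYP-D3(BJ)/def2-SVP in the gas phase, in electronic energy, above the separated molecules.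

The other end of the path is the fused ring product, and the same question applies there: what energy separates it from the two starting molecules? The level of the structures has a -22.8 kcal/mol reaction energy at B3LYP-D3(BJ)/def2-SVP in the gas phase, in electronic energy, between the separate, relaxed molecules of the two sides. Then there is a -29.3 kcal/mol reaction energy at M06-2X/6-31G(d)//B3LYP-D3(BJ)/def2-SVP in the gas phase, in electronic energy, between the separate, relaxed molecules of the two sides. The next value is a -29.8 kcal/mol reaction energy at PBE0-D3(BJ)/def2-SVP//B3LYP-D3(BJ)/def2-SVP in the gas phase, in electronic energy, between the separate, relaxed molecules of the two sides. For the third single point, the figure is a -26.6 kcal/mol reaction energy at ωB97X-D/6-311+G(d,p)//B3LYP-D3(BJ)/def2-SVP in the gas phase, in electronic energy, between the separate, relaxed molecules of the two sides.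

Back to the saddle point, where each barrier now goes beside the one from the level that produced the structures, in the same sequence of levels. Take the first pair: going from B3LYP-D3(BJ)/def2-SVP to M06-2X/6-31G(d)//B3LYP-D3(BJ)/def2-SVP, in electronic energy in the gas phase, raises the barrier, counted from the separated molecules, by 2.6 kcal/mol. For the second pair, going from B3LYP-D3(BJ)/def2-SVP to PBE0-D3(BJ)/def2-SVP//B3LYP-D3(BJ)/def2-SVP, in electronic energy in the gas phase, moves the barrier, counted from the separated molecules, by 0.3 kcal/mol: the two values count as about the same. For the third pair, going from B3LYP-D3(BJ)/def2-SVP to ωB97X-D/6-311+G(d,p)//B3LYP-D3(BJ)/def2-SVP, in electronic energy in the gas phase, raises the barrier, counted from the separated molecules, by 4.4 kcal/mol.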